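Before any energy, what do the structures themselves settle? Two dienes, `[CH2:1]=[CH:7][C:8](=[CH2:4])C(F)(F)F` and `[CH2:1]=[CH:7][C:8](=[CH2:4])C`, meet the same partner, `CO/[CH:9]=[CH:2]/C#N`, which carries a methoxy group on C9 and a cyano group on C2. The dienes differ in the group on C8 alone: trifluoromethyl in one member, methyl in the other. No new bond forms at C8 itself. C8 stands next to C4, and C4 forms a new bond to C2. The other new bond is C1-C9, and the two close a ring of six atoms. C7-C8 rises to a double bond, while C1-C7, C8-C4 and C9-C2 drop to single bonds.

What should such a swap do? The forecaster reasoned that the methyl group would push density toward C7 and C1 (probably a mistake, as a methyl on C8 pushes it mainly toward C4) and that this would leave the cyano-bearing C2 poorly matched at C4. It reasoned that the trifluoromethyl group would pull density from C4 and make C4 the electrophilic terminal. The forecaster thought that the methoxy carbon C9 would sit exactly where a donor would want to be and that the raised donor orbital of the dienophile would pair well with the lowered acceptor orbital of the fluorinated diene. The forecaster concluded that the trifluoromethyl diene would have the lower barrier and that the gap would be a clear one.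

What follows is electronic energy at ωB97M-V/def2-TZVP on geometries from B3LYP-D3(BJ)/def2-SVP in the gas phase wherever nothing else is named, with each barrier counted from the separated molecules. The blind forecast that the trifluoromethyl member would have the lower barrier holds: the barrier in electronic energy above the separated molecules at ωB97M-V/def2-TZVP//B3LYP-D3(BJ)/def2-SVP in the gas phase for the trifluoromethyl member, 24.0 kcal/mol, is lower than that for the methyl member, 27.2 kcal/mol. On the size of the gap, the blind forecast of 2.5 kcal/mol for the gap by which the trifluoromethyl member would lie below the other, both barriers taken in electronic energy above the separated molecules at ωB97M-V/def2-TZVP//B3LYP-D3(BJ)/def2-SVP in the gas phase, came out 0.7 kcal/mol too small, which counts as a hit.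

How far apart do the two barriers stand in the calculation? The barrier in electronic energy above the separated molecules at ωB97M-V/def2-TZVP//B3LYP-D3(BJ)/def2-SVP in the gas phase of the trifluoromethyl member lies 3.2 kcal/mol below that of the methyl member.

The group stands next to C4. The bond to ask about next is C4-C2. In the optimised structures, C4-C2 at the transition state of the methyl member, 2.31 Å, is longer than that bond at the transition state of the trifluoromethyl member, 2.25 Å. And the new bond at the other end of the diene, C1-C9? C1-C9 at the transition state of the trifluoromethyl member, 2.19 Å, is longer than that bond at the transition state of the methyl member, 2.10 Å.

Do lengths alone tell how evenly the bonds change? Bond orders have to answer that. Bond orders are Wiberg bond orders in the IAO basis, at B3LYP-D3(BJ)/def2-SVP. The mean share of their change in bond order that the two forming bonds have made at the transition state of the methyl member, 39%, and that at the transition state of the trifluoromethyl member, 38%, are about the same. On evenness, the synchronicity at the transition state of the trifluoromethyl member, 0.99, is larger than that at the transition state of the methyl member, 0.89. Within the trifluoromethyl member, at the transition state of the trifluoromethyl member, C1-C9 and C4-C2 are about equally far along.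

And how far along the path do the saddle points stand? The transition state is early in both members.

Where does the step end once the ring is closed? The reaction energy in electronic energy between the separate, relaxed molecules of the two sides at ωB97M-V/def2-TZVP//B3LYP-D3(BJ)/def2-SVP in the gas phase for the methyl member, -41.5 kcal/mol, is higher than that for the trifluoromethyl member, -44.0 kcal/mol.

How much of the barrier comparison hangs on the method used for the geometries? The barrier in electronic energy above the separated molecules at B3LYP-D3(BJ)/def2-SVP in the gas phase for the trifluoromethyl member, 17.0 kcal/mol, is lower than that for the methyl member, 20.9 kcal/mol.

Which distance goes along with the barrier in this pair?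

In this pair the lower barrier in electronic energy above the separated molecules at ωB97M-V/def2-TZVP//B3LYP-D3(BJ)/def2-SVP in the gas phase goes with the shorter C4-C2 distance at the transition state.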